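Four paths leave the same two molecules, `CC/[CH:9]=[CH:8]/[C:5](C)=[CH2:4]` and `NC(=O)[CH:1]=[CH2:2]`, and the sceptic's opening task is to establish what separates them. In the diene, C9 carries the ethyl group, C5 carries the methyl group and C4 is a methylene end. In the dienophile, C1 carries the carbamoyl group and C2 is a methylene end. Path 3 is drawn as `CC/[CH:9]=[CH:8]/[C:5](C)=[CH2:4].NC(=O)[CH:1]=[CH2:2]>>CC[C@@H:9]1[CH:8]=[C:5](C)[CH2:4][C@H:1](C(N)=O)[CH2:2]1`. There two bonds form, C4-C1 and C9-C2; C5-C8 rises to a double bond, while C4-C5, C8-C9 and C1-C2 each drop to a single bond. Path 4 makes the same two bonds and ends at `CC[C@@H:9]1[CH:8]=[C:5](C)[CH2:4][C@@H:1](C(N)=O)[CH2:2]1`, which differs from `CC[C@@H:9]1[CH:8]=[C:5](C)[CH2:4][C@H:1](C(N)=O)[CH2:2]1` in the drawn configuration at C1. Path 2 and path 1 pair the atoms the other way: C4-C2 and C9-C1 form, giving `CC[C@@H:9]1[CH:8]=[C:5](C)[CH2:4][CH2:2][C@H:1]1C(N)=O` and `CC[C@H:9]1[CH:8]=[C:5](C)[CH2:4][CH2:2][C@H:1]1C(N)=O`, which differ in the drawn configuration at C9. The names divide the paths differently: the transition states of path 3 and path 1 are endo, those of path 4 and path 2 exo, and in each the reacting atoms form a ring of six atoms. Which barrier belongs to which path, and can any two paths be told apart?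

The structures at the saddle points have to be examined before those questions can be answered. Charges are IAO charges and bond orders are Wiberg bond orders in the IAO basis, at B3LYP-D3(BJ)/def2-SVP. The transition state is early in all four paths. That statement covers all four at once, and each path still needs its own account, bond by bond and then in energy. For the energies, here the level is ωB97M-V/def2-TZVP//B3LYP-D3(BJ)/def2-SVP in the gas phase, energies are told in electronic energy and a barrier is measured from the separated molecules, save where something else is named.

C4-C1 stands at 30% of its change in bond order at the transition state of path 3, and C9-C2 stands at 42% of its change in bond order. What height goes with this structure? It comes to a 17.7 kcal/mol barrier in electronic energy above the separated molecules at ωB97M-V/def2-TZVP//B3LYP-D3(BJ)/def2-SVP in the gas phase on path 3.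

C4-C2 stands at 46% of its change in bond order at the transition state of path 2, and C9-C1 stands at 25% of its change in bond order. Next comes a 16.7 kcal/mol barrier in electronic energy above the separated molecules at ωB97M-V/def2-TZVP//B3LYP-D3(BJ)/def2-SVP in the gas phase on path 2.

C4-C1 stands at 31% of its change in bond order at the transition state of path 4, and C9-C2 stands at 41% of its change in bond order. The computed height is an 18.1 kcal/mol barrier in electronic energy above the separated molecules at ωB97M-V/def2-TZVP//B3LYP-D3(BJ)/def2-SVP in the gas phase on path 4.

C4-C2 stands at 45% of its change in bond order at the transition state of path 1, and C9-C1 stands at 25% of its change in bond order. The calculation arrives at a 16.3 kcal/mol barrier in electronic energy above the separated molecules at ωB97M-V/def2-TZVP//B3LYP-D3(BJ)/def2-SVP in the gas phase on path 1.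

Can the two exo and endo paths that share C9-C1 be separated? The barrier in electronic energy above the separated molecules at ωB97M-V/def2-TZVP//B3LYP-D3(BJ)/def2-SVP in the gas phase of path 2 and that of path 1 lie 0.4 kcal/mol apart, which counts as about the same. Path 1 and path 2 lie too close to name a winner. The four paths span a range of 1.8 kcal/mol between the lowest and the highest value of the barrier in electronic energy above the separated molecules at ωB97M-V/def2-TZVP//B3LYP-D3(BJ)/def2-SVP in the gas phase in the series.

The remaining pairs need checking one at a time. The barrier in electronic energy above the separated molecules at ωB97M-V/def2-TZVP//B3LYP-D3(BJ)/def2-SVP in the gas phase on path 1, 16.3 kcal/mol, is lower than that on path 3, 17.7 kcal/mol. The barrier in electronic energy above the separated molecules at ωB97M-V/def2-TZVP//B3LYP-D3(BJ)/def2-SVP in the gas phase on path 1, 16.3 kcal/mol, is lower than that on path 4, 18.1 kcal/mol. The barrier in electronic energy above the separated molecules at ωB97M-V/def2-TZVP//B3LYP-D3(BJ)/def2-SVP in the gas phase on path 3, 17.7 kcal/mol, and that on path 2, 16.7 kcal/mol, are about the same.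

What distinguishes the transition states themselves? Which new bond is further along where C9-C1 forms? C4-C2 is further along than C9-C1 at the transition state of path 1, and at the transition state of path 2, C9-C1 is less advanced than C4-C2. What charge does C1 carry at the saddle point under each pairing? The calculation places -0.20 e on C1 at the transition state of path 3 and -0.23 e on C1 at the transition state of path 2. The two remaining paths show -0.20 e on C1 at the transition state of path 4 and -0.23 e on C1 at the transition state of path 1.

One question remains, and it concerns the products: how do the four reaction energies stand? The calculation lists them in rising order of the reaction energy in electronic energy between the separate, relaxed molecules of the two sides at ωB97M-V/def2-TZVP//B3LYP-D3(BJ)/def2-SVP in the gas phase: path 2, -46.3 kcal/mol, and path 3, -46.1 kcal/mol, and path 4, -46.0 kcal/mol, about the same; path 1, -44.9 kcal/mol.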